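`Cc1ccc(C[S:9][O:5][CH2:6][C:4]#[CH:1])cc1`

C1-S9 has to be made and C6-O5 has to be broken, both in this reaction as drawn: `Cc1ccc(C[S:9][O:5][CH2:6][C:4]#[CH:1])cc1>>Cc1ccc(C[S@:9]([CH:1]=[C:4]=[CH2:6])=[O:5])cc1`. As drawn, from left to right, this step is a [2,3]-sigmatropic rearrangement of a propargylic sulfenate to an allenyl sulfoxide.

Reactant first, so I can find my way back to it later. It is an open chain with one benzene ring off to the side. S9 has two bonds: one to O5 and one to the benzylic methylene carbon of a para-methylbenzyl group. O5 is the bridge, bonded to S9 on one side and to C6 on the other. C6 is a methylene carbon with two hydrogens, joined by a single bond to C4. C4 carries no hydrogen and is triple-bonded to C1, the terminal alkyne carbon with its one hydrogen. So the reacting atoms run in a chain S9, O5, C6, C4, C1, and the two ends of that chain, S9 and C1, are the atoms that get joined. Beyond the hydrogens on C6 and C1, the carbon end of the chain carries no substituent. The para-methylbenzyl group stays on S9, with its ring and methyl group unchanged. At the saddle point the reacting atoms form a ring of five atoms.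

Bookkeeping for the other bonds: C4-C6 rises to a double bond, O5-S9 rises to a double bond, and C1-C4 is a double bond in the product where the reactant has a triple bond. New in the product: an allene through C1, C4 and C6, ending in a methylene at C6, and a sulfoxide at S9, which now bears O5, C1 and the benzylic carbon and is drawn with one defined configuration.

Barriers from the reactant at its lowest located minimum, in electronic energy, in the gas phase, on geometries optimised at B3LYP-D3(BJ)/def2-SVP. -3.6 kcal/mol: by so much this step's barrier moves from B3LYP/def2-SVP, 24.9 kcal/mol, to B3LYP-D3(BJ)/def2-SVP, 21.3 kcal/mol. Over 66 steps of the class, computed alike, that change has a median of -2.3 kcal/mol; its middle eight tenths run from -4.0 kcal/mol to -1.1 kcal/mol: this step lies inside that span. A next step of this class computed alike: its barrier at B3LYP/def2-SVP plus the class's median, give or take 1.7 kcal/mol, is what to expect at B3LYP-D3(BJ)/def2-SVP: it held in eight of ten or more of these steps. This step's own sum, 22.6 kcal/mol, misses its barrier at B3LYP-D3(BJ)/def2-SVP by 1.3 kcal/mol: within the allowance; with nothing added the two barriers lie 3.6 kcal/mol apart; this step is one of the 66 steps counted.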